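`c1ccc([C:4]2=[N:9][C@H:6](C3CC3)[CH2:8]2)cc1`

Phenyl on C4, cyclopropyl on C6 and a plain methylene carbon, C8, between them: these are the groups at the reacting atoms in `c1ccc([C:4]2=[N:9][C@H:6](C3CC3)[CH2:8]2)cc1>>c1ccc([C:4](/[N:9]=[CH:6]\C2CC2)=[CH2:8])cc1`. As drawn, from left to right, this step is a four-electron ring opening of a 1-azetine.

The reactant has a four-membered ring of three carbons and one nitrogen, and the ring runs C4, N9, C6, C8 and back to C4. C4 is the ring carbon double-bonded to N9; it has no hydrogen and carries the phenyl ring directly. N9 carries nothing beyond its two ring bonds. C6 is the one stereocentre of the molecule: it bears a hydrogen and the cyclopropyl ring, and it is bonded to N9 and C8. C8 bears two hydrogens and links C6 to C4. Neither the phenyl ring nor the cyclopropyl ring takes part in a bond change: each stays intact and stays attached to its carbon. No hydrogen moves either.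

Four bonds change in the step. C8-C6 breaks, and with it the four-membered ring is lost. C8-C4 rises to a double bond. N9-C6 rises to a double bond. C4-N9 drops to a single bond. What is new in the product is an open chain with two double bonds, a terminal methylene at C8, and a carbon at C6 that bears one hydrogen and the cyclopropyl ring and is a stereocentre no longer.

Gas phase, electronic energies, barriers from the reactant at its lowest located minimum; the geometries come from B3LYP-D3(BJ)/def2-SVP. 37.6 kcal/mol at B3LYP/def2-SVP, 36.6 kcal/mol at B3LYP-D3(BJ)/def2-SVP: this step's barrier moves by -1.0 kcal/mol between the two. The 328 steps of its class computed alike show -0.3 kcal/mol in the median for that change, eight of ten between -1.3 kcal/mol and +0.3 kcal/mol: this step lies inside that span. Between B3LYP/def2-SVP and B3LYP-D3(BJ)/def2-SVP the class's median move is small, -0.3 kcal/mol: on a next step of this class computed alike it is the allowance that counts: 1.0 kcal/mol around the barrier at B3LYP/def2-SVP with the median added, as in eight of ten or more of these steps. For this step too the sum came within the allowance: 37.3 kcal/mol, 0.7 kcal/mol from its barrier at B3LYP-D3(BJ)/def2-SVP.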